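Start with the ring of six atoms in which the bonds change at the saddle point, and read it off the step as drawn: `CC/[CH:9]=[CH:3]\[CH:2]=[CH2:5].CCOC(=O)[C:4]#[CH:1]>>CCOC(=O)[C:4]1=[CH:1][C@@H:9](CC)[CH:3]=[CH:2][CH2:5]1`. You walk around it like this: C9, C3, C2 and C5 come from the diene, C4 and C1 from the alkyne. The ethyl group stands on C9 and the ester group on C4. What has to happen? Two bonds form, C5-C4 and C9-C1. Around the rest of the ring the drawing changes as well: C5-C2 drops to a single bond, C3-C9 drops to a single bond, C2-C3 rises to a double bond, and C4-C1 drops to a double bond.

As drawn, from left to right, this step is a Diels-Alder reaction with an alkyne as the dienophile. Turning an acyl group about its bond to the alkyne carbon can give more than one saddle point, and only one of them is given here, so its barrier is not shown to be the lowest; in a check of twelve reactions of ester and ketone alkynes (b3lyp-d3bj with def2-svp, three starts each, one group turned) two or three were found, the next about as high as the lowest on ten.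

Where was this saddle point found? The saddle point and the minima on both sides were optimised at B3LYP-D3(BJ)/def2-SVP, and every other level you meet today is a single point on those geometries. Here are the open questions. How high is the barrier, and what is the energy of the whole step? How far do those numbers differ from level to level? For what comes, unless something else is named, an energy here is an electronic energy at B3LYP-D3(BJ)/def2-SVP in the gas phase and a barrier is counted from the separated molecules.

Begin at the level of the geometry. The calculation finds a barrier of 16.9 kcal/mol at B3LYP-D3(BJ)/def2-SVP in the gas phase, in electronic energy, above the separated molecules. For the whole step, from the two reactants to `CCOC(=O)C1=C[C@@H](CC)C=CC1`, you read a -73.3 kcal/mol reaction energy at B3LYP-D3(BJ)/def2-SVP in the gas phase, in electronic energy, between the separate, relaxed molecules of the two sides.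

Now turn to the first single point, which gives a barrier of 25.7 kcal/mol at B3LYP/6-31G(d)//B3LYP-D3(BJ)/def2-SVP in the gas phase, in electronic energy, above the separated molecules. Beside it stands a -64.8 kcal/mol reaction energy at B3LYP/6-31G(d)//B3LYP-D3(BJ)/def2-SVP in the gas phase, in electronic energy, between the separate, relaxed molecules of the two sides. How far is that barrier from the first one? From B3LYP-D3(BJ)/def2-SVP to B3LYP/6-31G(d)//B3LYP-D3(BJ)/def2-SVP the barrier, counted from the separated molecules, rises by 8.8 kcal/mol; both barriers are in electronic energy in the gas phase.

Last comes the other single point, and here you find a barrier of 15.6 kcal/mol at PBE0-D3(BJ)/def2-SVP//B3LYP-D3(BJ)/def2-SVP in the gas phase, in electronic energy, above the separated molecules. For the whole step, the entry is a -83.5 kcal/mol reaction energy at PBE0-D3(BJ)/def2-SVP//B3LYP-D3(BJ)/def2-SVP in the gas phase, in electronic energy, between the separate, relaxed molecules of the two sides. And the distance to the barrier at the level of the geometry? From B3LYP-D3(BJ)/def2-SVP to PBE0-D3(BJ)/def2-SVP//B3LYP-D3(BJ)/def2-SVP the barrier, counted from the separated molecules, falls by 1.3 kcal/mol; both barriers are in electronic energy in the gas phase.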